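Reading the groups off `O=[CH2:8].O=[C:6]=[N:7]O>>O=[CH:6][N:7](O)[CH:8]=O`, formaldehyde offers C8 with its carbonyl oxygen and two hydrogens, one of them named H8, and its partner offers C6 and N7 joined by a double bond, with an oxygen double-bonded to C6 as well and a hydroxyl group on N7. This step is classed by the bonds that change in it: a carbon-hydrogen bond forms, a carbon-nitrogen bond forms, a carbon-hydrogen bond breaks and a carbon-nitrogen double bond becomes a single bond; the other members are steps that start from two molecules, taken from a public data set and computed anew, that share this pattern. For the class it counts which bonds change and which of them share an atom, nothing else in the molecules; no member has more than 9 non-hydrogen atoms. The partner, `O=[C:6]=[N:7]O`, is an isocyanate with a hydroxyl group on its nitrogen. In it C6 has two neighbours, both held by double bonds, and N7 also has two neighbours, C6 and the hydroxyl oxygen. No formal charge is drawn on any atom of either molecule. Formaldehyde, `[CH2:8]=O`, gives up a hydrogen here: the C8-H8 bond breaks, and the C6-H8 bond forms. The N7-C8 bond forms between the isocyanate nitrogen and the carbonyl carbon of formaldehyde, and the N7-C6 bond drops to a single bond. At the saddle point the reacting atoms C6, N7, C8 and H8 form a ring of four atoms. In the product, `O=[CH:6][N:7](O)[CH:8]=O`, N7 bears two formyl groups beside its hydroxyl group, with C6 as one formyl carbon, now carrying H8, and C8 as the other. Gas phase, electronic energies, barriers from the separated molecules; the geometries come from B3LYP-D3(BJ)/def2-SVP. 38.2 kcal/mol at M06-2X/def2-TZVP, 37.1 kcal/mol at ωB97M-V/def2-TZVP: this step's barrier moves by -1.1 kcal/mol between the two. Eight of ten of the 32 steps of its class computed alike show a move between -1.1 kcal/mol and +0.7 kcal/mol, with a median of +0.1 kcal/mol: this step lies at the lower edge of that span. In the median the class hardly moves, by +0.1 kcal/mol: what matters is the allowance; take the barrier at M06-2X/def2-TZVP of a next step computed alike and add the median of its class; the barrier at ωB97M-V/def2-TZVP should lie within 1.2 kcal/mol of that: it held in eight of ten or more of these steps. Taken as it is, this step's barrier at M06-2X/def2-TZVP misses the one at ωB97M-V/def2-TZVP by 1.1 kcal/mol; once the median is added the distance is 1.2 kcal/mol (the sum: 38.3 kcal/mol): within the allowance; here the barrier at M06-2X/def2-TZVP taken as it is lies nearer than the sum. This step is itself among the 32 steps counted.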